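Beside the amide of `CSc1ccc(/C=C2/C(C)=C([C@@H:4](C)[C:3]([N:1]3[CH2:2]CC(N4CCCCC4)C[CH2:5]3)=[O:6])c3cc(F)ccc32)cc1`, case A, the carbonyl carbon C3 holds C4, a methine carbon bearing a methyl group and the indene ring system, while N1 sits in a piperidine ring through the methylene carbons C2 and C5, and that ring carries another piperidine at its far end. Beside the amide of `COc1cccc(-c2cc(OC)c3c(c2)[CH2:9][N:8]([C:11](=[O:7])[CH:12](C)C)[CH2:10]CO3)c1`, case B, the carbonyl carbon C11 holds the isopropyl carbon C12, while N8 sits in a benzoxazepine ring, between the benzylic methylene C9 and the methylene C10, which leads on through a further methylene to the ring oxygen. Each shows a rotation around the carbon-nitrogen bond of a tertiary amide. At the moving part, both carbonyl carbons hold a branched carbon, and both nitrogens belong to a ring. The difference lies in the ring carbons on nitrogen: C2 and C5 are methylenes of the same kind, whereas C9 is attached to the benzene ring and C10 is attached to a further methylene. Behind the energies and structures stands a neural network potential named OrbMol v2. Follow those ring carbons through the turn, along with the amide bond itself, starting with the piperidine amide. Counting starts at the starting form, with gas-phase electronic energy. This amide faces a 22.2 kcal/mol barrier for case A and a barrier of 15.9 kcal/mol for the way back of case A. A single starting conformer stands behind each barrier. The second minimum of case A sits 6.3 kcal/mol above the first. C5 and C2 of case A trade places: C5 is on the side of O6 before the turn, C2 after the turn. C3-N1 of case A moves from 1.36 Å through 1.43 Å in the transition state to 1.36 Å. OrbMol v2 stands in for ωB97M-V with def2-TZVPD. The torsion O6-C3-N1-C2 of case A is about 180° before the turn, 62° in the transition structure and about -5° after the turn. The torsion angle O6-C3-N1-C5 of case A moves from about 15° through -66° at the transition state to about -170°. At the transition state C5 and C2 of case A straddle the carbonyl plane and lean toward O6. At the saddle point the angle sum at N1 of case A comes to about 340°; it is 358° before the turn and 359° after the turn. Before the turn C3-O6 of case A is 1.22 Å, at the saddle point 1.21 Å, after the turn 1.22 Å. C3-C4 of case A goes from 1.54 Å before the turn to 1.52 Å at the saddle and to 1.53 Å after the turn. Each molecule has one located saddle point here, and more may exist. Now the benzoxazepine amide. Turning it takes a 15.0 kcal/mol barrier for case B. Counted from the start, the final form of case B is 4.0 kcal/mol higher. The side of O7 of case B is held by C9 before the turn and by C10 after the turn. C11-N8 of case B is 1.37 Å before the turn, 1.45 Å in the transition state and 1.37 Å after the turn. C11-C12 of case B turns as well on the way. The barrier of case A is 7.2 kcal/mol higher than that of case B. Away from the amide, case A carries the fluorinated indene with its methylthio benzylidene group, and case B carries a methoxy group and a methoxyphenyl group on its benzene ring. The molecules differ in more than the groups beside the axis.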